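The ring to watch holds five atoms: in the reaction `COC(=O)[CH:7]=[N+:8]=[N-:9].c1ccc(N=[C:1]=[S:6])cc1>>COC(=O)[C@@H:7]1[N:8]=[N:9][S:6]/[C:1]1=N\c1ccccc1`, C7, N8, N9, S6 and C1 are the reacting atoms that form it at the saddle point. As drawn, from left to right, this step is a 1,3-dipolar cycloaddition of a diazo compound to an isothiocyanate.

What can be read from the drawing alone? C7 carries the ester group and one hydrogen, and it starts out in the chain of C7, N8 and N9. C1 starts out between S6 and the nitrogen that bears the phenyl ring. Two bonds form, C7-C1 and N9-S6. C7-N8 drops to a single bond, and C1-S6 drops to a single bond.

Where do the structures behind any energy come from? The saddle point and the minima on both sides were optimised at B3LYP-D3(BJ)/def2-SVP in gas phase, and the carbonyl group on C7 is s-trans at the saddle point. Every other level here is a single point on those geometries. So the questions that remain open concern the energies alone. How high is the barrier at each level? What lies between the two sides of the reaction at each level? And how far does each barrier stand from the one at the geometry's own level?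

What follows is electronic energy at B3LYP-D3(BJ)/def2-SVP in the gas phase wherever nothing else is named, with each barrier counted from the separated molecules. To get from the two molecules to the saddle point, the step has to pass a barrier of 19.8 kcal/mol in electronic energy above the separated molecules at B3LYP-D3(BJ)/def2-SVP in the gas phase. Can that number speak for the other levels? Each of them has to be asked in turn. On the same structures, the next level brings a barrier of 18.1 kcal/mol in electronic energy above the separated molecules at B3LYP-D3(BJ)/6-31G(d)//B3LYP-D3(BJ)/def2-SVP in the gas phase. A further single point brings a barrier of 22.9 kcal/mol in electronic energy above the separated molecules at ωB97X-D/6-311+G(d,p)//B3LYP-D3(BJ)/def2-SVP in the gas phase. The last single point brings a barrier of 25.4 kcal/mol in electronic energy above the separated molecules at ωB97X-D/def2-TZVP//B3LYP-D3(BJ)/def2-SVP in the gas phase.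

Now the other end of the path, the product `COC(=O)[C@@H]1N=NS/C1=N\c1ccccc1`. What separates it from the starting molecules? The step comes with a reaction energy of -1.4 kcal/mol in electronic energy between the separate, relaxed molecules of the two sides at B3LYP-D3(BJ)/def2-SVP in the gas phase. The next level assigns it a reaction energy of -6.1 kcal/mol in electronic energy between the separate, relaxed molecules of the two sides at B3LYP-D3(BJ)/6-31G(d)//B3LYP-D3(BJ)/def2-SVP in the gas phase. The further single point assigns it a reaction energy of -4.4 kcal/mol in electronic energy between the separate, relaxed molecules of the two sides at ωB97X-D/6-311+G(d,p)//B3LYP-D3(BJ)/def2-SVP in the gas phase. The last one assigns it a reaction energy of -3.0 kcal/mol in electronic energy between the separate, relaxed molecules of the two sides at ωB97X-D/def2-TZVP//B3LYP-D3(BJ)/def2-SVP in the gas phase.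

One question is left: what separates each barrier from the one at the geometry's own level? Take the levels in the same order. In electronic energy in the gas phase, the change from B3LYP-D3(BJ)/def2-SVP to B3LYP-D3(BJ)/6-31G(d)//B3LYP-D3(BJ)/def2-SVP lowers the barrier, counted from the separated molecules, by 1.7 kcal/mol. For the next single point, in electronic energy in the gas phase, the change from B3LYP-D3(BJ)/def2-SVP to ωB97X-D/6-311+G(d,p)//B3LYP-D3(BJ)/def2-SVP raises the barrier, counted from the separated molecules, by 3.1 kcal/mol. For the last, in electronic energy in the gas phase, the change from B3LYP-D3(BJ)/def2-SVP to ωB97X-D/def2-TZVP//B3LYP-D3(BJ)/def2-SVP raises the barrier, counted from the separated molecules, by 5.6 kcal/mol.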